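`Fc1cccc([C:4]([CH:10]=[C:2]=[O:1])=[O:8])c1.[CH:3]#[CH:6]`

On the first molecule, the ketene carbon C2 carries the oxygen O1 and is joined to C10, which bears one hydrogen. C10 is bonded in turn to the carbonyl carbon C4, and C4 holds the carbonyl oxygen O8 and the fluorophenyl ring, whose fluorine sits meta to C4. The second molecule has a triple bond between C3 and C6, with one hydrogen on each. The reaction as drawn runs `Fc1cccc([C:4]([CH:10]=[C:2]=[O:1])=[O:8])c1.[CH:3]#[CH:6]>>Fc1cccc(-[c:4]2[cH:10][c:2](=[O:1])[cH:6][cH:3][o:8]2)c1`. The step drawn here, read from left to right, is a [4+2] cycloaddition of an alpha-oxoketene with an alkyne to a 4H-pyran-4-one.

Two bonds form, O8-C3 and C2-C6. The chain O8, C4, C10, C2 supplies four atoms, and C3 and C6 supply the other two. The product carries a six-membered ring. O8 stands in that ring, and O1 sits on C2 as a carbonyl oxygen.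

The forecaster reasoned that the ketene carbon C2 would be the strongly electrophilic site and would draw the alkyne toward itself. The forecaster judged O8 a weak nucleophile and C3 an unactivated carbon. C2-C6 should therefore change before O8-C3, and O8-C3 should wait for negative charge to gather on O8. That sequence should divide the path into two stages, with one transition state near the middle of the path. The forecaster assumed that acetylene would be a poor partner and that the ketene would give up the stabilisation of its cumulated system, so both should add to the barrier.

Energies and bond orders now take over. Barriers are counted from the complex of the two partners; unless something else is named they are given in electronic energy, in the gas phase, at B3LYP-D3(BJ)/def2-SVP. Throughout, by bond order is meant the Wiberg bond order in the IAO basis.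

Where on the path does the transition state lie? The transition state comes at 32% of the stretch of the path in which the bonds change. The atoms to watch at this point are O8 and C3, C2 and C6: at 32% of the stretch of the path in which the bonds change the electronic energy at B3LYP-D3(BJ)/def2-SVP in the gas phase is 20.0 kcal/mol above the complex of the two partners, with O8-C3 at 2.18 Å (bond order 0.19), C2-C6 at 2.08 Å (0.33). On its position, the blind forecast that the transition state would be central does not hold: judged by how far the bond changes have come at the transition state, 24% on average (under 40% early, over 60% late), the transition state is early; the per cent of the stretch says where it lies on the way, which is another measure.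

How high is the saddle point? The calculation gives a 25.7 kcal/mol barrier in electronic energy above the complex of the two partners at ωB97M-V/def2-TZVP//B3LYP-D3(BJ)/def2-SVP in the gas phase. Beside it stands a 20.0 kcal/mol barrier in electronic energy above the complex of the two partners at B3LYP-D3(BJ)/def2-SVP in the gas phase. The blind forecast of 24.0 kcal/mol for the barrier in electronic energy above the complex of the two partners at B3LYP-D3(BJ)/def2-SVP in the gas phase lies 4.0 kcal/mol over the calculated value.

Do C2-C6 and O8-C3 change together or one after the other? The blind forecast that C2-C6 would change before O8-C3 along the path has the numbers leaning in its favour: they put C2-C6 ahead, though not by enough on every measure for a firm call.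

How many stages does the path show? The forecast that the path would run in two stages does not hold: the path runs in one stage.

The next point to look at again concerns O8-C3 and C2-C6: at 73% of the stretch of the path in which the bonds change the electronic energy at B3LYP-D3(BJ)/def2-SVP in the gas phase is 11.0 kcal/mol below the complex of the two partners, with O8-C3 at 1.80 Å (bond order 0.76), C2-C6 at 1.63 Å (0.89). At 73% of that stretch the path is not yet at its end: the energy there lies 47.9 kcal/mol above the minimum at the product end of the path. The step has a reaction energy of -58.9 kcal/mol in electronic energy between the minima at the two ends of the path at B3LYP-D3(BJ)/def2-SVP in the gas phase.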